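In the reactant `Cl[C:4]#[N+:6][N-:1]c1ccccc1`, a chlorine atom sits on C4 and a phenyl group on N1, the two ends of the chain C4, N6, N1. Its partner `[CH:2]#[C:8]COC(=O)OC` is the same in both members: C2 bears a hydrogen atom, and C8 bears the methylene group that links to the carbonate. The reaction as drawn is `Cl[C:4]#[N+:6][N-:1]c1ccccc1.COC(=O)OC[C:8]#[CH:2]>>COC(=O)OC[c:8]1[c:4](Cl)[n:6][n:1](-c2ccccc2)[cH:2]1`. C4-C8 and N1-C2 form, and the ring of `COC(=O)OC[c:8]1[cH:2][n:1](-c2ccccc2)[n:6][c:4]1Cl` closes with five atoms. The hydrogen member starts from `[CH:4]#[N+:6][N-:1]c1ccccc1`, with a hydrogen atom on C4, and ends in `COC(=O)OCc1cnn(-c2ccccc2)c1`. The one change therefore sits on an atom that gains a bond.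

From these structures one would expect the group on C4 to be felt directly at the forming bond. The forecaster reasoned that the lone pairs of chlorine would stabilize the reactant and that bending it into the ring-forming geometry would cost more. The forecaster thought that the inductive pull of chlorine would buy little with this partner. The forecaster argued that the size of chlorine would add a penalty beside C8. The forecaster concluded that the hydrogen member should have the lower barrier and guessed a clear gap between the two.

Barriers are counted from the separated molecules; unless something else is named they are given in electronic energy, in the gas phase, at ωB97M-V/def2-TZVP//B3LYP-D3(BJ)/def2-SVP. On the direction of the effect, the blind forecast that the hydrogen member would have the lower barrier does not hold: the barrier in electronic energy above the separated molecules at ωB97M-V/def2-TZVP//B3LYP-D3(BJ)/def2-SVP in the gas phase for the hydrogen member, 7.5 kcal/mol, is higher than that for the chloro member, 3.8 kcal/mol. The blind forecast of 2.0 kcal/mol for the gap by which the hydrogen member would lie below the other, both barriers taken in electronic energy above the separated molecules at ωB97M-V/def2-TZVP//B3LYP-D3(BJ)/def2-SVP in the gas phase, came out 5.7 kcal/mol too large. In the calculation, the barrier in electronic energy above the separated molecules at ωB97M-V/def2-TZVP//B3LYP-D3(BJ)/def2-SVP in the gas phase of the chloro member lies 3.7 kcal/mol below that of the hydrogen member.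

In both members the reacting atoms form a ring of five atoms at the transition state. The change sits on C4, and the next bond to ask about is C4-C8. Here C4-C8 at the transition state of the hydrogen member, 2.34 Å, is shorter than that bond at the transition state of the chloro member, 2.39 Å. On the side of the phenyl group, N1-C2 at the transition state of the chloro member, 2.47 Å, is longer than that bond at the transition state of the hydrogen member, 2.41 Å.

By bond order is meant the Wiberg bond order in the IAO basis, at B3LYP-D3(BJ)/def2-SVP. In these terms, at the transition state of the hydrogen member, C4-C8 and N1-C2 are about equally far along. The other member reads alike in form: C4-C8 and N1-C2 are about equally far along at the transition state of the chloro member. The two members are about the same in the mean share of their change in bond order that the two forming bonds have made and the synchronicity, all at the transition state, and the transition state is early in both members.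

For where the step ends, the reaction energy in electronic energy between the separate, relaxed molecules of the two sides at ωB97M-V/def2-TZVP//B3LYP-D3(BJ)/def2-SVP in the gas phase for the chloro member, -120.7 kcal/mol, is lower than that for the hydrogen member, -113.8 kcal/mol. On the question of the barriers once more, the barrier in electronic energy above the separated molecules at B3LYP-D3(BJ)/def2-SVP in the gas phase for the chloro member, 0.0 kcal/mol, is lower than that for the hydrogen member, 4.2 kcal/mol.

Does the N1-C2 distance at the transition state go along with the barrier in this pair?

In this pair the lower barrier in electronic energy above the separated molecules at ωB97M-V/def2-TZVP//B3LYP-D3(BJ)/def2-SVP in the gas phase goes with the longer N1-C2 distance at the transition state.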